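`C[SiH:3](C)[CH2:1]/[CH:7]=[CH:2]/c1ccc([N+](=O)[O-])cc1`

Which is made and which is broken, Si3-C2 or Si3-C1, in the reaction `C[SiH:3](C)[CH2:1]/[CH:7]=[CH:2]/c1ccc([N+](=O)[O-])cc1>>C[SiH:3](C)[C@@H:2](c1ccc([N+](=O)[O-])cc1)[CH:7]=[CH2:1]`? As drawn, from left to right, this step is a 1,3-silyl shift of an allylsilane.

Si3-C1 breaks and Si3-C2 forms. Si3 carries two methyl groups and one hydrogen, and it keeps all three on both sides of the arrow. Its fourth bond is the one that changes partner: in the reactant it runs to C1, a methylene carbon, and in the product it runs to C2.

What happens in the carbon chain that links these two positions? The chain is C1, C7 and C2. C7-C2 is the double bond of the reactant, and it drops to a single bond. C1-C7 is a single bond in the reactant, and it rises to a double bond. These two bonds change their order, and neither of them breaks.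

What else sits at the reacting atoms in the reactant? C1 bears two hydrogens, C7 one hydrogen, and C2 one hydrogen and an aromatic substituent. That substituent is a benzene ring of six carbons, with a nitro group on the carbon opposite its point of attachment. The double bond C7-C2 is drawn trans, with C1 and the ring on opposite sides.

What is new in the product? C1 is now a methylene end, doubly bonded to C7. C2 now bears Si3, the ring, C7 and one hydrogen, four different groups, and it is drawn as a stereocentre with one defined configuration.

On geometries from B3LYP-D3(BJ)/def2-SVP throughout: electronic energies in the gas phase, with barriers from the reactant at its lowest located minimum. 48.9 kcal/mol at B3LYP/def2-SVP, 45.6 kcal/mol at B3LYP-D3(BJ)/def2-SVP: this step's barrier moves by -3.3 kcal/mol between the two. Of its class 34 steps are computed alike: for them that move has a median of -1.9 kcal/mol, and eight of ten lie between -2.8 kcal/mol and -0.3 kcal/mol: this step lies under the lower end of that span. A next step of this class computed alike: its barrier at B3LYP/def2-SVP plus the class's median, give or take 1.6 kcal/mol, is what to expect at B3LYP-D3(BJ)/def2-SVP: it held in eight of ten or more of these steps. This step's own sum, 47.0 kcal/mol, misses its barrier at B3LYP-D3(BJ)/def2-SVP by 1.4 kcal/mol: within the allowance.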